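`C[N+:8]([C-:3](C1CC1)[CH:6]=[CH2:7])=[CH2:5]>>C[N:8]1[C:3](C2CC2)=[CH:6][CH2:7][CH2:5]1`

`C[Si](C)(C)[C-:3]([CH:6]=[CH2:7])[N+:8](C)=[CH2:5]>>C[Si](C)(C)[C:3]1=[CH:6][CH2:7][CH2:5][N:8]1C`

As drawn, from left to right, either reaction is a 1,5-electrocyclisation of a C-vinyl azomethine ylide.

The cyclopropyl member and the trimethylsilyl member share one reacting skeleton. N8 carries a methyl group and a positive formal charge, and it is double-bonded to the methylene carbon C5. C3, bonded to N8, carries a negative formal charge and a vinyl group made up of C6 and C7, with C7 as its terminal methylene carbon. The open chain thus runs C5, N8, C3, C6, C7, and its two ends meet. In both reactions C5-C7 forms and no bond breaks. N8-C5 drops to a single bond, C3-C6 rises to a double bond, and C6-C7 drops to a single bond. The one group that is changed sits on C3: a cyclopropyl ring bonded through one of its carbons in the cyclopropyl member, and a silicon atom bearing three methyl groups in the trimethylsilyl member. C3 lies outside the new bond: it is joined to N8 and C6, each of which is bonded to one end of C5-C7. Each product is a neutral molecule with a five-membered ring that holds one nitrogen atom. The changed group stands on a carbon of the ring double bond.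

Every barrier below is an electronic energy in the gas phase; for either member a barrier is the height above the reactant at its lowest located minimum; at 1.0 kcal/mol or less a gap counts as too close to call; the geometries come from B3LYP-D3(BJ)/def2-SVP for both levels. At B3LYP/def2-SVP one finds a barrier of 12.8 kcal/mol for the cyclopropyl member and of 9.2 kcal/mol for the trimethylsilyl member, a gap of 3.6 kcal/mol with the trimethylsilyl member as the lower. At B3LYP-D3(BJ)/def2-SVP, the cyclopropyl member has a barrier of 12.7 kcal/mol and the trimethylsilyl member one of 9.2 kcal/mol; between the two lies a gap of 3.5 kcal/mol, the trimethylsilyl member being the lower. Going from B3LYP/def2-SVP to B3LYP-D3(BJ)/def2-SVP, the barrier of the cyclopropyl member moves by -0.1 kcal/mol, that of the trimethylsilyl member by 0.0 kcal/mol; the gap, the trimethylsilyl member's barrier less the cyclopropyl member's, goes from -3.6 kcal/mol to -3.5 kcal/mol: a move of 0.1 kcal/mol. Across 123 counted pairs of 79 reactions in this class, barriers move by 0.2 kcal/mol in the median, gaps by 0.1 kcal/mol, each taken without its sign; in eight of ten pairs the gap moves by 0.6 kcal/mol at most; of the 65 pairs whose gap is called at B3LYP/def2-SVP, the order is kept at B3LYP-D3(BJ)/def2-SVP by 59, turned round by none and too close to call for 6; this pair is among those counted. With a further pair of the class in view, what the gap is at B3LYP/def2-SVP serves as the estimate at B3LYP-D3(BJ)/def2-SVP, and 0.6 kcal/mol is what eight of ten keep within; a barrier by itself moves by 0.2 kcal/mol in the median, at least twice as far as a gap (0.1 kcal/mol); what is counted is how the change of level carries through a pair, not the error of either level. This pair's gap moves by 0.1 kcal/mol, within the 0.6 kcal/mol that eight of ten keep; and the order stands: the lower barrier is the trimethylsilyl member's at B3LYP/def2-SVP and at B3LYP-D3(BJ)/def2-SVP.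

How often such an estimate holds was counted on some computed cases of the class; for further cases it may hold less often.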